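The ring of atoms in which the bonds change is the place to begin: in `Cl[C:5]#[N+:2][N-:1]c1ccccc1.CO[C:3]#[C:9]C>>CO[c:3]1[n:1](-c2ccccc2)[n:2][c:5](Cl)[c:9]1C` the reacting atoms at the transition state form a ring of five atoms, N1, N2, C5, C9 and C3.

What does the chlorine-bearing molecule bring to those five? It brings a chain of three atoms. C5 carries the chlorine and is joined by a triple bond to N2. N2 bears a formal positive charge. N1 bears a formal negative charge and the phenyl group. The two ends of the chain are C5 and N1.

What does the other molecule bring? It brings two atoms joined by a triple bond. C3 carries the methoxy group and C9 carries the methyl group. Three atoms from one partner and two from the other make up the five reacting atoms.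

Which ends meet? The drawn product settles this. In the pyrazole, N1 with its phenyl group is bonded to C3 with its methoxy group, and C5 with its chlorine is bonded to C9 with its methyl group. So two bonds form, C5-C9 and N1-C3, and each joins an end of the chain to an end of the triple bond. The product has a five-membered ring in which the two nitrogens are neighbours.

What becomes of the bonds already present? C5-N2 is drawn triple in the reactant and stands as a ring bond in the pyrazole. C9-C3 is likewise drawn triple in its reactant and stands as a ring bond in the pyrazole. N2-N1 joins the same two nitrogens on both sides of the arrow, and the formal charges drawn on them are gone in the product. The chlorine, the methoxy group, the methyl group and the phenyl group all stay on the atoms that carried them.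

How high is the saddle point of this step?

Energies are electronic, at B3LYP-D3(BJ)/def2-SVP; the barrier is counted from the complex of the two partners; each number in a solvent rests on single points at the gas-phase geometries and is set against the gas phase; 0.5 kcal/mol or less counts as about the same. The calculation finds a barrier of 5.2 kcal/mol in the gas phase. In acetonitrile the conductor-like model raises the barrier by 1.0 kcal/mol and SMD raises it by 1.0 kcal/mol. In toluene the conductor-like model raises the barrier by 0.5 kcal/mol and SMD raises it by 0.5 kcal/mol: both count as about the same as in the gas phase. Acetonitrile and toluene leave the barrier about where the other does, 0.5 kcal/mol apart, both in the conductor-like model.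

By charge is meant the IAO charge. The labelled atoms are N1, N2 and C5 of the chain and C3 and C9 of the triple bond, and at them C5-C9 forms, N1-C3 forms, and N2-N1, C5-N2 and C9-C3 lose bond order. The labelled atoms bear about as much charge, whatever its sign, at the transition state as at the reactant end of the path. In every 100 steps computed alike whose labelled atoms bear about as much charge, signs aside, at the transition state, acetonitrile in the conductor-like model lowers the barrier in 51, raises it in 16 and leaves it about the same in 33: this step belongs to the 16 with the higher barrier; in SMD acetonitrile raises this step's barrier.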